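`CC(C)(C)[C:1](/[CH:6]=[C:9](/C)[O:5][CH:4]=O)=[O:7]>>CC(C)(C)/[C:1](=[CH:6]/[C:9](C)=[O:5])[O:7][CH:4]=O`

`C/[C:9](=[CH:6]/[C:1](C(F)(F)F)=[O:7])[O:5][CH:4]=O>>C[C:9](/[CH:6]=[C:1](/C(F)(F)F)[O:7][CH:4]=O)=[O:5]`

As drawn, from left to right, either reaction is a 1,5-shift of an acyl group between the two oxygens of an enol ester of a 1,3-dicarbonyl compound.

The tert-butyl member and the trifluoromethyl member share one five-atom chain, O7, C1, C6, C9, O5. In each reactant, C1 is a ketone carbon with its carbonyl oxygen O7, joined by a single bond to C6. C6 bears one hydrogen and is doubly bonded to C9, and C9 carries a methyl group and the enol oxygen O5. O5 bears a formyl group, whose carbon is C4, so each reactant is an enol formate. The formyl carbon C4 changes oxygen: O7-C4 forms and O5-C4 breaks. Along the chain, O7-C1 drops to a single bond, C1-C6 rises to a double bond, C6-C9 drops to a single bond and C9-O5 rises to a double bond. The one group that differs stands on C1: tert-butyl in the tert-butyl member, trifluoromethyl in the trifluoromethyl member. C1 is an end of neither the forming nor the breaking bond; it is bonded directly to O7, the oxygen that receives C4. Each product is an enol formate on O7, with the varied group on the enol carbon C1, and C9 is now a methyl ketone carbon with O5 as its carbonyl oxygen.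

The kind of energy and the medium stay the same throughout: electronic energy, in the gas phase; the zero of both barriers is the reactant at its lowest located minimum; two barriers that lie 1.0 kcal/mol or less apart count as too close to call; both levels use one set of geometries, optimised at B3LYP-D3(BJ)/def2-SVP. At B3LYP-D3(BJ)/def2-SVP the calculation gives 10.4 kcal/mol for the tert-butyl member and 12.4 kcal/mol for the trifluoromethyl member; the gap is 2.0 kcal/mol, and the lower barrier is the tert-butyl member's. The tert-butyl member's barrier stands at 11.6 kcal/mol and the trifluoromethyl member's at 14.3 kcal/mol at ωB97M-V/def2-TZVP: the tert-butyl member has the lower barrier, by 2.7 kcal/mol. Between B3LYP-D3(BJ)/def2-SVP and ωB97M-V/def2-TZVP the two barriers move by +1.2 kcal/mol (the tert-butyl member) and +1.9 kcal/mol (the trifluoromethyl member): the gap (the trifluoromethyl member's barrier less the tert-butyl member's) goes from +2.0 kcal/mol to +2.7 kcal/mol and so moves by 0.7 kcal/mol. Over 311 counted pairs, made of 235 reactions of this class, barriers move by 1.9 kcal/mol in the median, gaps by 0.4 kcal/mol, each taken without its sign; in eight of ten pairs the gap moves by 0.8 kcal/mol at most; counted over the 175 pairs whose gap is called at B3LYP-D3(BJ)/def2-SVP: the same order at ωB97M-V/def2-TZVP in 146, the other order in none, too close to call in 29; the count takes in this pair too. With a further pair of the class in view, what the gap is at B3LYP-D3(BJ)/def2-SVP serves as the estimate at ωB97M-V/def2-TZVP, and eight of ten stay within 0.8 kcal/mol of that; against a gap's 0.4 kcal/mol, a barrier's own median move is 1.9 kcal/mol: twice as much or more; these numbers leave aside how near either level comes to the truth. For this pair the gap's move is 0.7 kcal/mol: within the 0.8 kcal/mol that covers eight cases of ten; and the order stands: the lower barrier is the tert-butyl member's at B3LYP-D3(BJ)/def2-SVP and at ωB97M-V/def2-TZVP.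

How often such an estimate holds was counted on some computed cases of the class; for further cases it may hold less often.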